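The problem as it is set: for the rearrangement `[H]/N=[N:5]/[NH:8][CH2:6][CH:4]=O>>[H]/N=[N:5]/[CH2:6][NH:8][CH:4]=O`, how high is the barrier, and what is the reaction energy? Both are wanted in one convention. Energies are given in electronic energy at B3LYP-D3/TZVP in the gas phase, unless something else is named, and a barrier is counted from the reactant as the data set optimised it on its own. The RGD1 data set gives the energies, at B3LYP-D3/TZVP; ours, on the set's geometries, are the bond orders and charges, at B3LYP-D3(BJ)/def2-SVP; the set assigned the saddle point to this reaction with a trained classifier, and it reports no path followed from it at a DFT level.

Which bonds change? In the reactant, N8 carries the diazenyl nitrogen N5 and the methylene carbon C6, and C6 carries the formyl carbon C4. In the product, C6 carries N5, and N8 carries C4. So C6-N5 forms and N8-C4 forms, while C6-C4 breaks and N8-N5 breaks. C6 and N8 are bonded to each other on both sides. The two groups on them trade places.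

What kind of transition state is this? The four reacting atoms N5, N8, C6 and C4 make up a ring of four atoms.

What would one expect for the height? The forecaster reasoned that an exchange of two single bonds around four centres should have poor orbital overlap, and that no pi system would help to pay for it. It expected the lone pair on N8 and the electrophilic formyl carbon C4 to give the new bond between them a polar character that could begin early. The forecaster thought that the diazenyl group could take up charge as it leaves N8, and that this polarisation would soften the climb without removing the cost of the four-centre arrangement.

How high is it? The calculation gives a barrier of 57.3 kcal/mol in electronic energy at B3LYP-D3/TZVP in the gas phase (above the reactant as the data set optimised it on its own). On the height: the blind forecast of 55.0 kcal/mol for the barrier in electronic energy at B3LYP-D3/TZVP in the gas phase (above the reactant as the data set optimised it on its own) lies 2.3 kcal/mol under the calculated value.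

How stretched should the two breaking bonds be? The forecaster expected both to be long but interacting at the saddle point. It reasoned that the carbon-carbon bond would be stretched further than the nitrogen-nitrogen bond, since the latter would begin from a shorter length and the new bond to the formyl carbon would be well along.

What does the geometry show? For the saddle point the calculation gives lengths of 2.81 Å for C6-N5 and 1.55 Å for N8-C4 and 1.81 Å for C6-C4 and 1.99 Å for N8-N5 at the transition state. The guess that the carbon-carbon bond would be stretched further than the nitrogen-nitrogen bond does not hold. On the carbon-carbon bond: the forecast of 2.05 Å for C6-C4 is 0.24 Å longer than the calculated value. On the nitrogen-nitrogen bond: the forecast of 1.95 Å for N8-N5 is 0.04 Å shorter than the calculated value and counts as a hit.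

How far has each bond changed there? A convention is needed for this question: charges are IAO charges and bond orders are Wiberg bond orders in the IAO basis, at B3LYP-D3(BJ)/def2-SVP on the data set's geometries. For the two forming bonds, the bond order of N8-C4 at the transition state, 0.75, is larger than that of C6-N5, 0.20. For the two breaking bonds, the bond order of C6-C4 at the transition state, 0.51, is larger than that of N8-N5, 0.42. In shares of the change, N8-N5 has made 67% of its change in bond order at the transition state, and C6-N5 has made 19% of its change in bond order. For the bond to the formyl carbon, N8-C4 has made 61% of its change in bond order, and for the carbon-carbon bond, C6-C4 has made 49% of its change in bond order. Over all four, on average the four forming and breaking bonds stand at 49% of their change in bond order, and the saddle point is central.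

Where does the charge sit in the ring? The calculation gives C4 with a charge of 0.27 e at the transition state and N8 with a charge of -0.24 e. The other two corners are C6 with a charge of -0.26 e and N5 with a charge of -0.08 e.

What of the two sides in energy? In the product, N8 is bonded to the formyl carbon, so a formamide unit stands where the reactant has an aldehyde. The calculation gives a reaction energy of -22.0 kcal/mol in electronic energy at B3LYP-D3/TZVP in the gas phase (between the molecules of the two sides, each as the data set optimised it on its own). For the way back it gives a 79.3 kcal/mol reverse barrier in electronic energy at B3LYP-D3/TZVP in the gas phase (above the product as the data set optimised it on its own).

Answer: a barrier of 57.3 kcal/mol in electronic energy at B3LYP-D3/TZVP in the gas phase (above the reactant as the data set optimised it on its own); a reaction energy of -22.0 kcal/mol in electronic energy at B3LYP-D3/TZVP in the gas phase (between the molecules of the two sides, each as the data set optimised it on its own).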